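Which bonds change in the step `[H]/N=[C:2](\[N:5]=[CH:7]/C)[O:1]C>>C[O:1][CH:7](C)[N:5]=[C:2]=N`, and where does its barrier stand in its class?

C7-O1 has to be made and C2-O1 has to be broken. Steps of two public data sets, computed anew, with the same pattern of forming, breaking and order-changing bonds between the same elements make up its class.

The reactant is a single open-chain neutral molecule of four carbons, two nitrogens and one oxygen, and the product is an isomer of it, with no formal charge on either side. The backbone of the reactant runs from a terminal nitrogen bearing one hydrogen through C2 and N5 to C7. The terminal nitrogen is double-bonded to C2, C2 is single-bonded to N5, and N5 is double-bonded to C7. C2 bears three heteroatoms: the terminal nitrogen, N5 and O1. O1 carries a methyl group, and the two make up a methoxy group on C2. C7 bears one hydrogen and a methyl group. N5 bears nothing beyond C2 and C7.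

In this one step the methoxy group passes from C2 to C7, and its methyl group stays on O1. C7-N5 drops to a single bond, and C2-N5 rises to a double bond. At the saddle point the reacting atoms O1, C2, N5 and C7 form a ring of four atoms. Neither the reactant nor the product as drawn contains a ring.

The product is a carbodiimide: C2 now bears two double bonds, one to N5 and one to the terminal nitrogen, and no oxygen. C7 now bears O1, N5, its hydrogen and its methyl group, all by single bonds.

Counted from the minimum at the reactant end of the path: electronic energies, gas phase, geometries from B3LYP-D3(BJ)/def2-SVP throughout. -2.0 kcal/mol: by so much this step's barrier moves from M06-2X/def2-TZVP, 53.4 kcal/mol, to ωB97M-V/def2-TZVP, 51.4 kcal/mol. Over 72 steps of the class, computed alike, that change has a median of -3.7 kcal/mol; its middle eight tenths run from -4.5 kcal/mol to -2.5 kcal/mol: this step lies over the upper end of that span. In eight of ten or more of these steps the class's median, added to the barrier at M06-2X/def2-TZVP, gave the barrier at ωB97M-V/def2-TZVP to within 1.2 kcal/mol: on a next step of the class computed alike allow for that much. On this step itself 53.4 kcal/mol with the median added gives 49.7 kcal/mol, 1.7 kcal/mol from the 51.4 kcal/mol at ωB97M-V/def2-TZVP: outside that allowance; with nothing added the two barriers lie 2.0 kcal/mol apart; this step is itself among the 72 steps counted.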